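Picture what the forecaster had on the desk: the two reactants, the two products, the list of bonds that change, and the method to be used. What did it lack? Every number of the calculation. So let us read what it read.

The reactants are `[H]/N=[CH:7]\[CH2:2][C:6](N)=[O:1]` and `C=[CH2:5]`; the products are `[H]/N=[CH:7]\[CH:5]=C` and `N[C:6]([OH:1])=[CH2:2]`. Compare the two sides. C7-C5 forms and O1-H5 forms. H5-C5 breaks and C2-C7 breaks. C6-O1 drops to a single bond, and C6-C2 rises to a double bond. Count the reacting atoms, O1, C6, C2, C7, C5 and H5, and you have a ring of six.

How did the forecaster reason from there? It reasoned that moving a carbon centre between two partners is costly. In the forecaster's view a carbon could not bridge two partners as a hydrogen can, so it expected both partial bonds at C7 to be weak at the transition state. The forecaster thought that the amino group on C6 and the imine nitrogen next to C7 would help somewhat, but it judged that neither could make up for the cost. It therefore expected a barrier above that of transfers in which only a hydrogen moves. The forecaster also argued that the step should cost energy overall, since a vinylic carbon-hydrogen bond and a carbonyl double bond would be traded for an oxygen-hydrogen bond and an enol double bond. From this it expected a late transition state, and it pictured C2-C7 as much elongated and H5-C5 as substantially stretched.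

Now the saddle point itself. What distances does it have? The calculation gives lengths of 1.70 Å for C7-C5 and 1.18 Å for O1-H5 and 1.42 Å for H5-C5 and 1.63 Å for C2-C7 at the transition state. For what comes next you need a convention: the bond orders are of Wiberg's kind, in the IAO basis and the charges are IAO charges, at B3LYP-D3(BJ)/def2-SVP on the data set's geometries. On the two breaking bonds: the bond order of C2-C7 at the transition state, 0.82, is larger than that of H5-C5, 0.36. On the two forming bonds: the bond order of O1-H5 at the transition state, 0.47, is smaller than that of C7-C5, 0.74. Both partial bonds at C7 are thus stronger than the forecaster expected. How far has each bond changed? For the bond between the two carbon fragments of the reactant, C2-C7 has made 17% of its change in bond order at the transition state. For the bonds to the hydrogen, H5-C5 has made 63% of its change in bond order, and O1-H5 has made 55% of its change in bond order. For the new carbon-carbon bond, C7-C5 has made 68% of its change in bond order. Two comparisons can be stated: at the transition state, C7-C5 is further along than C2-C7, and H5-C5 is further along than C2-C7 at the transition state. Averaged over the ring, the four forming and breaking bonds have made 51% of their change in bond order on average at the transition state, and the calculation gives a synchronicity of 0.78 at the transition state.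

And the charges around the moving hydrogen? The calculation puts a charge of 0.29 e on H5 at the transition state, between a charge of -0.28 e on C5 and a charge of -0.43 e on O1.

Next the energies, and a word on how they are counted: barriers are counted from the separate reactants, each as the data set optimised it on its own; unless something else is named they are given in electronic energy, in the gas phase, at B3LYP-D3/TZVP. The RGD1 data set gives the energies, at B3LYP-D3/TZVP; ours, on the set's geometries, are the bond orders and charges, at B3LYP-D3(BJ)/def2-SVP; the set assigned the saddle point to this reaction with a trained classifier, and it reports no path followed from it at a DFT level. How high is the climb? The calculation gives a 68.9 kcal/mol barrier in electronic energy at B3LYP-D3/TZVP in the gas phase (above the separate reactants, each as the data set optimised it on its own). Between the two sides it gives a 20.3 kcal/mol reaction energy in electronic energy at B3LYP-D3/TZVP in the gas phase (between the molecules of the two sides, each as the data set optimised it on its own). For the way back it gives a reverse barrier of 48.6 kcal/mol in electronic energy at B3LYP-D3/TZVP in the gas phase (above the separate products, each as the data set optimised it on its own).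

Now you can go through the forecast item by item. On the barrier: the blind forecast of 62.0 kcal/mol for the barrier in electronic energy at B3LYP-D3/TZVP in the gas phase (above the separate reactants, each as the data set optimised it on its own) came out 6.9 kcal/mol too low. On the carbon-hydrogen bond that breaks: the blind forecast of 1.45 Å for H5-C5 at the transition state came out 0.03 Å too long, which counts as a hit. On the carbon-carbon bond that breaks: the forecast of 2.15 Å for C2-C7 came out 0.52 Å too long. On the position of the transition state: the blind forecast that the transition state would be late does not hold: the transition state is central.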